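In `C[C:4]#[N+:1][CH2-:8].C[C:3]#[C:7]c1ccc(C#N)cc1>>C[C:4]1=[N:1][CH2:8][C:7](c2ccc(C#N)cc2)=[C:3]1C` the bonds to make are C4-C3 and C8-C7, and no bond is drawn as breaking. One partner is a chain of three reacting atoms, C4, N1 and C8: C4 has a triple bond to N1, N1 carries the formal positive charge, and C8, a methylene end, carries the formal negative charge and has a single bond to N1. The other partner holds a carbon-carbon triple bond between C3 and C7, and the benzene ring on C7 bears a cyano group in the para position. A methyl group sits on C4 and another on C3, and the new bond between these two atoms joins two methyl-bearing carbons. The other new bond joins the methylene end to the carbon that bears the benzene ring. The product is a new five-membered ring of C4, N1, C8, C7 and C3, and it has no formal charges. In this ring, C3-C7 is a double bond, C4 has a double bond to N1, and C8 is a saturated carbon with two hydrogens.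

A card (a summary in numbers, counted over reactions of one class) of this reaction's class rests on 30 reactions that we have computed ourselves; each is, as drawn, a 1,3-dipolar cycloaddition of a nitrile ylide to an alkyne; all of them pair a nitrile ylide with a disubstituted alkyne. At ωB97M-V/def2-TZVP//B3LYP-D3(BJ)/def2-SVP in the gas phase, all energies are electronic; a barrier counts from the complex of the two partners. The barriers on the card centre on a median of 13.1 kcal/mol and, for eight of ten, stay between 10.8 kcal/mol and 16.2 kcal/mol. The card's test on itself: each member is left out in turn and given the median of the others; the mean absolute error is 1.7 kcal/mol, and 70% of the estimates lie within two kcal/mol. For this reaction, left out of the count, the card says 13.2 kcal/mol. The calculation on this reaction itself puts the barrier at 13.0 kcal/mol. Held against the range that eight in ten of the card's barriers fill, this barrier lies inside it. The estimate is 0.2 kcal/mol too high; this miss is smaller than the card's mean error, 1.7 kcal/mol. At the saddle point, for C4-C3 the card's middle eight tenths run from 2.33 Å to 2.51 Å, the card's estimate is 2.45 Å, the calculated length 2.31 Å; for C8-C7 the card's middle eight tenths run from 2.42 Å to 2.63 Å, the card's estimate is 2.49 Å, the calculated length 2.67 Å. Of the two forming bonds, estimate and calculation have the same one as the longer: C8-C7.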